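`[CH2:5]1[CH2:3][CH2:8][N:2]([CH2:6]CN(C(=O)Nc2ccc(F)c(c2)Cl)[C@@H]2CC[C@]3([C@H](C3)C2)c2cc(ccc2)C#N)[CH2:7][C@H:1]1[CH2:4]O`

Two groups sit next to the moving ring: C4 on C1, a methylene carrying a hydroxyl group, and C6 on N2, a methylene that leads through one further methylene to a urea nitrogen. That urea holds a chlorofluorophenyl ring on its other nitrogen and, on the nitrogen facing the chain, a fused carbon framework bearing a cyanophenyl group. The molecule is drawn as `[CH2:5]1[CH2:3][CH2:8][N:2]([CH2:6]CN(C(=O)Nc2ccc(F)c(c2)Cl)[C@@H]2CC[C@]3([C@H](C3)C2)c2cc(ccc2)C#N)[CH2:7][C@H:1]1[CH2:4]O`, and its moving part runs C8-C3-C5-C1-C7-N2, with N2 bonded back to C8. The step is a piperidine ring moving out of its chair. C4 on C1 is axial and C6 on N2 is equatorial in the starting chair. A neural network potential named OrbMol v2 yielded both energies and geometries.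

The forecaster started from the familiar cost of taking a saturated amine ring out of its chair and took N2 to soften that baseline a little, as its lone pair replaced an axial hydrogen and its torsions distorted more easily. Axial C4 was judged to carry gauche strain in the starting chair, and leaving the chair was thought to relieve it and lower the end point. Against this, C4 sat on the same face as the axial lone pair of N2, so the hydroxyl on C4 could reach over and donate a hydrogen bond to N2, a contact worth a good deal in the gas phase that stabilised the starting chair. The twist-boat was thought to keep only a bent, poorer version of this contact, and the transition region to strain it too, which offset the axial relief and raised both energies a little. The long chain on C6 was taken to be remote, swinging aside with only minor gauche changes. The forecaster therefore settled on a barrier near the ordinary value and a twist-boat above the start by about the ordinary gap.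

The two minima are a chair and a twist-boat. Barriers count from the starting form, in gas-phase electronic energy. The path passes over a saddle point 8.1 kcal/mol above the start. A single initial conformer lies behind the barrier. The guess of 10.0 kcal/mol for the barrier turned out 1.9 kcal/mol too high. The second minimum sits 3.5 kcal/mol above the first. The profile also holds a return barrier of 4.6 kcal/mol. On the end minus the start the forecaster offered 5.0 kcal/mol, which is 1.5 kcal/mol too high. The ring's puckering amplitude is 0.56 Å in the chair, 0.57 Å at the saddle point and 0.77 Å in the twist-boat. The total of the bond angles around N2 goes from about 335° in the chair to 330° at the saddle and to about 340° in the twist-boat. The potential approximates ωB97M-V in def2-TZVPD. A chair with an axial group need not be the lower of the ring's two chairs. Other ways out of this chair, and the other chair, were not computed.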